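`Cl[C:5]([CH:6]=[CH2:7])=[CH2:4].C/[CH:3]=[CH:2]/C=O`

We start with the groups on the board: a chlorine on C5, a formyl group on C2 and a methyl group on C3, all drawn in `Cl[C:5]([CH:6]=[CH2:7])=[CH2:4].C/[CH:3]=[CH:2]/C=O>>C[C@H:3]1[CH2:7][CH:6]=[C:5](Cl)[CH2:4][C@@H:2]1C=O`. C5 stands right next to the methylene end C4, and C2 and C3 are the two carbons that take on the new bonds. C7-C3 and C4-C2 are the new bonds, so a six-membered ring closes. C3-C2 drops to a single bond, as do C7-C6 and C5-C4, while C6-C5 rises to a double bond. The transition state we follow is endo, with the formyl group s-cis to the reacting C3-C2 double bond.

The step drawn here, read from left to right, is a Diels-Alder reaction.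

The forecaster reasoned that the formyl group on C2 would make the alkene a good acceptor, and that the methyl group on C3 would blunt that activation. It expected the methyl group and the chlorine each to raise the barrier against a parent diene and enal. The forecaster expected a downhill step because two pi bonds become two sigma bonds in a new ring. It judged that the chlorine and the two ring substituents would neither add nor remove much from that.

Now we want a height for the climb. One convention for the board: unless something else is named, an energy here is an electronic energy at ωB97M-V/def2-TZVP on geometries from B3LYP-D3(BJ)/def2-SVP in the gas phase and a barrier is counted from the separated molecules. The calculation gives a 19.8 kcal/mol barrier above the separated molecules, in electronic energy at ωB97M-V/def2-TZVP//B3LYP-D3(BJ)/def2-SVP in the gas phase. On that height, the blind forecast of 22.0 kcal/mol for the barrier in electronic energy above the separated molecules at ωB97M-V/def2-TZVP//B3LYP-D3(BJ)/def2-SVP in the gas phase proved 2.2 kcal/mol too high.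

Where do we put the zero? The two partners also form a complex, and from that minimum we read a 19.7 kcal/mol barrier above the complex of the two partners, in electronic energy at ωB97M-V/def2-TZVP//B3LYP-D3(BJ)/def2-SVP in the gas phase. Let us now ask the same question of the method behind the geometries. Counted from the complex of the two partners the barrier in electronic energy at B3LYP-D3(BJ)/def2-SVP in the gas phase is 1.4 kcal/mol higher than counted from the separated molecules. Keep basis-set superposition in mind: with a double-zeta basis, partners that sit close use each other's basis functions, so the complex and the saddle point both come out a few kcal/mol too low relative to the separated molecules.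

Next we hold the structures still and change the method. Level after level on the same structures (the saddle point and the minima on both sides, from B3LYP-D3(BJ)/def2-SVP), the barrier in electronic energy above the separated molecules in the gas phase reads 13.1 kcal/mol at B3LYP-D3(BJ)/def2-SVP, 12.7 kcal/mol at B3LYP-D3(BJ)/6-31G(d), 11.4 kcal/mol at PBE0-D3(BJ)/def2-SVP, 17.1 kcal/mol at ωB97X-D/def2-SVP and 19.8 kcal/mol at ωB97M-V/def2-TZVP. Taking the shifts one at a time, with B3LYP-D3(BJ)/def2-SVP as the reference, B3LYP-D3(BJ)/6-31G(d)//B3LYP-D3(BJ)/def2-SVP moves the barrier, counted from the separated molecules, by no more than 0.4 kcal/mol, in electronic energy in the gas phase: the two values count as about the same. Going on down the board, with B3LYP-D3(BJ)/def2-SVP as the reference, PBE0-D3(BJ)/def2-SVP//B3LYP-D3(BJ)/def2-SVP gives a barrier, counted from the separated molecules, that is 1.7 kcal/mol lower, in electronic energy in the gas phase. The remaining entry on that line: with B3LYP-D3(BJ)/def2-SVP as the reference, ωB97X-D/def2-SVP//B3LYP-D3(BJ)/def2-SVP gives a barrier, counted from the separated molecules, that is 4.0 kcal/mol higher, in electronic energy in the gas phase.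

We add a surrounding medium at the end. Going from the gas phase to a conductor-like polarizable continuum model of acetonitrile at B3LYP-D3(BJ)/def2-SVP, in electronic energy, moves the barrier, counted from the separated molecules, by 0.0 kcal/mol: the two values count as about the same, and going from the gas phase to the SMD (solvation model based on density) continuum model of acetonitrile at B3LYP-D3(BJ)/def2-SVP, in electronic energy, moves the barrier, counted from the separated molecules, by 0.3 kcal/mol: the two values count as about the same. Going from the gas phase to a conductor-like polarizable continuum model of toluene at B3LYP-D3(BJ)/def2-SVP, in electronic energy, moves the barrier, counted from the separated molecules, by 0.0 kcal/mol: the two values count as about the same, and going from the gas phase to the SMD (solvation model based on density) continuum model of toluene at B3LYP-D3(BJ)/def2-SVP, in electronic energy, moves the barrier, counted from the separated molecules, by 0.3 kcal/mol: the two values count as about the same.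

That leaves the place where the step leads. The path closes with a -38.7 kcal/mol reaction energy between the minima at the two ends of the path, in electronic energy at ωB97M-V/def2-TZVP//B3LYP-D3(BJ)/def2-SVP in the gas phase. The geometry method reports a -36.0 kcal/mol reaction energy between the minima at the two ends of the path, in electronic energy at B3LYP-D3(BJ)/def2-SVP in the gas phase. The two sides stand at a -43.7 kcal/mol reaction energy between the separate, relaxed molecules of the two sides, in electronic energy at ωB97M-V/def2-TZVP//B3LYP-D3(BJ)/def2-SVP in the gas phase. The blind forecast of -36.0 kcal/mol for the reaction energy in electronic energy between the separate, relaxed molecules of the two sides at ωB97M-V/def2-TZVP//B3LYP-D3(BJ)/def2-SVP in the gas phase proved 7.7 kcal/mol too high.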